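Read from the substituents inward, the drawn structures of `O=[c:2]1[o:8][n:4][c:5](-[c:1]2ccccc2C2OCCO2)[o:7]1>>O=[C:2]=[O:8].c1cc[c:1]([N:4]=[C:5]=[O:7])c(C2OCCO2)c1` show that C5 of the heterocycle carries a benzene ring through C1, and that the ring carbon next to C1 carries a dioxolane ring, attached through the carbon that lies between that ring's two oxygens. The step drawn here, read from left to right, is a loss of carbon dioxide from a dioxazolone to an isocyanate (the Lossen type).

The reactant is a five-membered heterocycle of C2, O8, N4, C5 and O7, in that order around the ring. C2 carries an exocyclic carbonyl oxygen and is bonded to both ring oxygens, O7 and O8. O8 is bonded to N4, and N4 is joined by a double bond to C5 in the drawn ring. C5 has O7 as its other ring neighbour and C1 as its substituent. N4, O7 and O8 bear no substituent. No bond of the dioxolane ring changes between the two sides, and its attachment to the benzene ring stays in place.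

Three bonds of the reactant break. N4-O8 breaks, which opens the heterocycle at its nitrogen-oxygen link. C2-O7 breaks, which severs the remaining link to the carbonyl carbon. C1-C5 breaks, which detaches the benzene ring from C5. One bond forms: C1-N4 is the new bond, and it places the nitrogen directly on the benzene ring, ortho to the dioxolane ring. C2 leaves with O8 and its carbonyl oxygen as carbon dioxide, in which O8-C2 rises to a double bond. In the other product, C5-O7 rises to a double bond, and C5 bears N4 and O7 as its two neighbours.

Geometries from B3LYP-D3(BJ)/def2-SVP; on them electronic energies in the gas phase, barriers from the reactant at its lowest located minimum. -4.4 kcal/mol: by so much this step's barrier moves from M06-2X/def2-TZVP, 47.4 kcal/mol, to ωB97M-V/def2-TZVP, 43.0 kcal/mol. That move has a median of -4.2 kcal/mol in its class (132 steps computed alike) and runs from -4.8 kcal/mol to -3.6 kcal/mol in eight of ten: this step lies inside that span. A next step of this class computed alike: its barrier at M06-2X/def2-TZVP plus the class's median, give or take 0.6 kcal/mol, is what to expect at ωB97M-V/def2-TZVP: it held in eight of ten or more of these steps. On this step itself 47.4 kcal/mol with the median added gives 43.2 kcal/mol, 0.2 kcal/mol from the 43.0 kcal/mol at ωB97M-V/def2-TZVP: within that allowance.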